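Exam question: starting from `C[C:1]#[N+:9][O-:7].COc1ccc(S(=O)(=O)[C:6]#[N:2])cc1>>COc1ccc(S(=O)(=O)[c:6]2[o:7][n:9][c:1](C)[n:2]2)cc1`, take this step from the drawn structures to its barrier and its end point.

How far have the two new bonds come at the saddle point? As drawn, from left to right, this step is a 1,3-dipolar cycloaddition of a nitrile oxide to a cyano group. Partner A is `C[C:1]#[N+:9][O-:7]`, which bears C1, O7 and N9, and partner B is `COc1ccc(S(=O)(=O)[C:6]#[N:2])cc1`, which bears N2 and C6. In partner A, C1 carries a methyl group and is triple-bonded to N9, and N9 carries O7, with a formal plus charge on N9 and a formal minus charge on O7. In partner B, C6 is triple-bonded to N2, and C6 also carries a sulfonyl group that links it to an aryl ring with a methoxy group. Two bonds form, C1-N2 and O7-C6. The product holds a five-membered ring, with the methyl group on C1 and the sulfonyl group on C6.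

How long are the new bonds at the saddle point? The optimised structure has 2.09 Å for C1-N2 and 2.14 Å for O7-C6 at the transition state. At the other end stand C1-N2 measuring 1.38 Å at the product end of the path and O7-C6 measuring 1.34 Å.

What about their bond orders? The bond orders are of Wiberg's kind, in the IAO basis and the charges are IAO charges, at B3LYP-D3(BJ)/def2-SVP. The new bonds stand as C1-N2 with a bond order of 0.29 at the transition state and O7-C6 with a bond order of 0.25. The old bonds stand as C1-N9 with a bond order of 2.16, N2-C6 with a bond order of 2.60 and N9-O7 with a bond order of 1.33. C1-N2 has made 24% of its change in bond order, and O7-C6 has made 22% of its change in bond order. At the transition state, C1-N2 and O7-C6 are about equally far along. The step carries a synchronicity of 0.95 at the transition state. This is an early transition state, and the path has a single stage.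

Which partner pays for the bending into this shape? Unless the sentence names something else, read every energy as free energy (low modes after Grimme, 1 atm) at ωB97M-V/def2-TZVP on geometries from B3LYP-D3(BJ)/def2-SVP in the gas phase and every barrier as measured from the complex of the two partners. The electronic distortion energy of partner B at B3LYP-D3(BJ)/def2-SVP in the gas phase, 3.6 kcal/mol, is smaller than that of partner A, 21.2 kcal/mol.

What does the contact between the partners return? Against the bending stands an electronic interaction energy of -18.6 kcal/mol between the two distorted partners at the transition state at B3LYP-D3(BJ)/def2-SVP in the gas phase.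

How high is the barrier from the complex? In the calculation, keeping the structures of the saddle point and of the minima on both sides as B3LYP-D3(BJ)/def2-SVP gave them, the barrier in free energy (low modes after Grimme, 1 atm) above the complex of the two partners in the gas phase is 17.6 kcal/mol at B3LYP-D3(BJ)/def2-SVP, 16.7 kcal/mol at PBE0-D3(BJ)/def2-SVP, 16.8 kcal/mol at PBE0-D3(BJ)/def2-TZVP, 19.5 kcal/mol at ωB97X-D/6-311+G(d,p) and 18.1 kcal/mol at ωB97M-V/def2-TZVP.

Where does the step end? The path closes with a reaction energy that comes to -49.2 kcal/mol between the minima at the two ends of the path, in free energy (low modes after Grimme, 1 atm) at ωB97M-V/def2-TZVP//B3LYP-D3(BJ)/def2-SVP in the gas phase.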